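In `CC[C:1](=[CH2:7])[CH:4]=[O:5].C1C[CH:9]=[CH:3]O1>>CC[C:1]1=[CH:4][O:5][C@@H:9]2CCO[C@@H:3]2[CH2:7]1`, an ethyl group and a formyl group sit on C1, and C7, the carbon doubly bonded to C1, is an unsubstituted methylene end. On the other partner, C3 is bonded directly to a ring oxygen, C9 is bonded to a ring methylene group, and each of these two alkene carbons carries one hydrogen. The step drawn here, read from left to right, is a hetero-Diels-Alder reaction of a heterodiene with an alkene. The heterodiene is `[CH2:7]=[C:1]([CH:4]=[O:5])CC`, an unsaturated aldehyde. Its four reacting atoms form a chain: a carbon-oxygen double bond between O5 and C4, a single bond between C4 and C1, and a carbon-carbon double bond between C1 and C7. The formyl carbon C4 carries one hydrogen, and the aldehyde oxygen O5 is bonded to C4 alone. The alkene is `[CH:9]1=[CH:3]OCC1`, a dihydrofuran: a five-membered ring of one oxygen and four carbons, in which C3 and C9 are the doubly bonded pair.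

Two bonds form between the partners. C7-C3 joins the methylene end of the heterodiene to the alkene carbon that bears the ring oxygen, and O5-C9 joins the aldehyde oxygen to the other alkene carbon. The remaining changes are changes of bond order: C7-C1 drops to a single bond, C4-O5 drops to a single bond, C3-C9 drops to a single bond, and C1-C4 rises to a double bond. The product is `CC[C:1]1=[CH:4][O:5][C@@H:9]2CCO[C@@H:3]2[CH2:7]1`. It contains a six-membered ring of C1, C4, O5, C9, C3 and C7, with one oxygen and five carbons, and this ring shares the C3-C9 bond with the five-membered ring of the former alkene. In the product, O5 links C4 and C9, and C7 is a methylene group between C1 and C3. The ethyl group stays on C1, which is now doubly bonded to C4. C3 and C9 are drawn as stereocentres, each with one hydrogen. The transition state is endo, and at the saddle point the reacting atoms form a ring of six atoms.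

At B3LYP-D3(BJ)/def2-SVP in the gas phase: electronic energies, counted from the complex of the two partners; a bond's progress is the share made of its change in Wiberg bond order between the path's two ends. This step's barrier is 26.3 kcal/mol and its reaction energy -23.8 kcal/mol. The saddle point has C7-C3 at 2.03 Å (bond order 0.46) and O5-C9 at 2.18 Å (bond order 0.29). On the mean the two forming bonds have come 38% of their way at the saddle point; the 165 steps of its class computed alike show a median of 35%, eight of ten between 28% and 42%: this step lies inside that span. Up to a reaction energy of -29.0 kcal/mol, their median, these steps make up the more downhill half, with saddle points at a median of 30%; the other half at 39%: in this class the bonds have come less far at the saddle points of the more downhill steps; this step is of the less downhill half. Its class beside two others computed alike, in the order of their median reaction energies; each gives that median and the median of how far the bonds have come at the saddle points: 222 steps of the kind a diimide reduction of an alkene: -71.4 kcal/mol, 21%; this step's own class, 165 steps: -29.0 kcal/mol, 35%; 632 steps of the kind an electrocyclic ring opening of a cyclobutenone to a vinylketene: -1.5 kcal/mol, 59%. In 63 of every 100 steps of this step's class the bond that stands in C7-C3's place is further along at the saddle point than the one in O5-C9's, in 0 the other way round; in 37 the two are level or no call can be made; in this step C7-C3 is the further along. On a next step of this step's class allow for 7 points to either side of the class's median: eight of ten or more of its steps lie within that; less far the more downhill that next step is.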